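`COC(=O)CC[c:1]1[n:9][n:6][n:2](C)[n:8]1`

Which bonds have to be made and broken? None forms, and two break, C1-N9 and N2-N6, as you can read from the drawing: `COC(=O)CC[c:1]1[n:9][n:6][n:2](C)[n:8]1>>COC(=O)CC[C:1]#[N+:8][N-:2]C.[N:9]#[N:6]`. The step drawn here, read from left to right, is a loss of dinitrogen from a 2-substituted tetrazole to a nitrile imine.

Start with the reactant. Its ring has five atoms, one carbon and four nitrogens, in the sequence C1, N9, N6, N2, N8, with N8 joined back to C1. What hangs on that ring? N2 carries a methyl group, and C1 carries a two-carbon chain that ends in a methyl ester. Now cut C1-N9 and N2-N6. Where do you find the two freed atoms? N6 and N9 are neighbours in the ring, and they leave as dinitrogen, drawn with a triple bond between them. And what remains? An open chain: C1 is triple-bonded to N8, and N8 is bonded to N2, which ends the chain with its methyl group. The drawing places a formal plus charge on N8 and a formal minus charge on N2.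

A solvent model enters by single points alone, on the geometries optimised in the gas phase; the barriers told here are electronic energies, all at B3LYP-D3(BJ)/def2-SVP; each barrier stands above the reactant at its lowest located minimum. This step's barrier is 45.0 kcal/mol in the gas phase and 46.5 kcal/mol in a conductor-like polarizable continuum model of toluene, a shift of +1.5 kcal/mol with the change of medium. Taking the 274 counted steps of the class together, this change of medium moves the barrier by +1.7 kcal/mol in the median; +0.6 kcal/mol to +2.0 kcal/mol covers eight of ten steps; this step belongs to those counted and lies within that span. When a further step of the class is taken up, add 1.7 kcal/mol to its barrier in the gas phase to estimate the one in the conductor-like model of toluene; the margin that goes with the estimate is 1.1 kcal/mol (so far does the span reach from its median); no error of a continuum model is in that margin, only the spread of the shift; the margin of this class is larger than half of its median shift (1.1 kcal/mol against 1.7 kcal/mol): in eight of ten counted steps the barrier shifts the same way, by +0.6 kcal/mol at one end and +2.0 kcal/mol at the other. Taking this step as the case, 45.0 kcal/mol plus 1.7 kcal/mol is 46.7 kcal/mol; the barrier computed in the conductor-like model of toluene is 46.5 kcal/mol; the two lie 0.2 kcal/mol apart, inside the margin; had nothing been added, 1.5 kcal/mol would lie between the two.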